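`CC/[CH:9]=[N+:1](/C)[O-:6].C[C:2]#[C:8]Br`

The bonds that change in this case lie in a ring of five atoms: C9, N1 and O6 of one partner, C8 and C2 of the other. The first partner is `CC/[CH:9]=[N+:1](/C)[O-:6]`, in which C9 is drawn with a double bond to N1, N1 carries a methyl group and a formal positive charge, and O6 carries the formal negative charge. C9 also bears an ethyl group. The second partner is `C[C:2]#[C:8]Br`, an alkyne with a methyl group on C2 and bromine on C8. The product, `CC[C@H:9]1[N:1](C)[O:6][C:8](Br)=[C:2]1C`, is a five-membered heterocycle that contains these same atoms.

Reading the drawn structures against each other gives the list of changes. C9-C2 forms, and O6-C8 forms; these are the two new bonds that close the ring. C9-N1 drops to a single bond. C2-C8, a triple bond in the alkyne, is drawn as a double bond in the product. The formal charges on N1 and O6 are gone in the product. C9 becomes a stereocentre, and bromine ends on the ring carbon next to O6.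

The structures leave several things open. Where do the atoms of the two new bonds stand at the start of the stretch of the path in which the bonds change, and what is the energy there? Where along that stretch does the transition state lie, and what are the two new bonds like at that point? Does the path hold an intermediate, or does it run through without one? How high is the barrier, and what does a second level of theory make of it?

Two conventions are needed to follow the path. On energies, the level is B3LYP-D3(BJ)/def2-SVP in the gas phase and the energies are given in electronic energy, unless something else is named; a barrier is counted from the complex of the two partners. On the electronic descriptors, bond orders are Wiberg bond orders in the IAO basis and charges are IAO charges.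

The walk begins at the reactant end, and what there is to look at is the pair of contacts between the ends of the three-atom unit and the two alkyne carbons. In the calculation, 1% into the stretch of the path in which the bonds change, the electronic energy at B3LYP-D3(BJ)/def2-SVP in the gas phase stands at 8.5 kcal/mol above the complex of the two partners; C9-C2 is 2.70 Å long (bond order 0.05), O6-C8 is 2.54 Å long (0.06).

The next thing to look at is the top of the energy profile, with the same two contacts and their bond orders as the quantities to read. Along the computed path, 39% into that stretch the energy stands at 16.3 kcal/mol; C9-C2 is 2.27 Å long (bond order 0.29), O6-C8 is 2.14 Å long (0.29). As for its location, the transition state comes at 39% of the stretch of the path in which the bonds change, and judged by how far the bond changes have come, the transition state is early.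

The two new bonds can also be followed to their midpoints. By the computed bond orders, C9-C2 is half changed at 53% of the stretch of the path in which the bonds change, and O6-C8 is half changed at 58% of that stretch. On the question of an intermediate, the path runs in one stage.

What remains is the height of the climb. The optimised saddle point corresponds to a 16.3 kcal/mol barrier in electronic energy above the complex of the two partners at B3LYP-D3(BJ)/def2-SVP in the gas phase. A single-point evaluation on the same geometries yields a 19.2 kcal/mol barrier in electronic energy above the complex of the two partners at ωB97M-V/def2-TZVP//B3LYP-D3(BJ)/def2-SVP in the gas phase.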